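What can be read off the drawing before any number is asked for? The nitro member is `CC(C)[N:6]=[N+:3]=[N-:8].C[C:7](C)=[CH:9][N+](=O)[O-]>>CC(C)[N:6]1[N:3]=[N:8][C@H:9]([N+](=O)[O-])[C:7]1(C)C`: the azide `CC(C)[N:6]=[N+:3]=[N-:8]` adds across the alkene `C[C:7](C)=[CH:9][N+](=O)[O-]`. N6 carries the isopropyl group. C7 carries two methyl groups, and C9 carries one hydrogen and the nitro group. Two bonds form, N6-C7 and N8-C9, and the C7-C9 and N3-N6 double bonds drop to single bonds. The cyanomethyl member keeps the same azide and the same two methyl groups on C7, and its alkene is `C[C:7](C)=[CH:9]CC#N`. What changes is the group on C9, an atom that gains a bond: the nitrogen of the nitro group stands on C9 itself, while in the cyanomethyl group a methylene stands between C9 and the cyano group.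

What should that change do? The forecaster reasoned that C7 would offer the same surroundings in both members. It expected the cyanomethyl member to behave as a plain trialkyl alkene, with the cyano group acting only weakly through the methylene. The forecaster expected the directly attached nitro group to pull the alkene orbitals down and make the meeting with the azide more polar. It expected this pull to outweigh any penalty from N8 landing on the carbon with the nitro group. The forecaster concluded that the nitro member would have the lower barrier, and it guessed a figure for the gap.

Here the level is ωB97M-V/def2-TZVP//B3LYP-D3(BJ)/def2-SVP in the gas phase, energies are told in electronic energy and a barrier is measured from the separated molecules, save where something else is named. The blind forecast that the nitro member would have the lower barrier holds: the barrier in electronic energy above the separated molecules at ωB97M-V/def2-TZVP//B3LYP-D3(BJ)/def2-SVP in the gas phase for the nitro member, 17.8 kcal/mol, is lower than that for the cyanomethyl member, 19.0 kcal/mol. How far apart do the two members stand? The barrier in electronic energy above the separated molecules at ωB97M-V/def2-TZVP//B3LYP-D3(BJ)/def2-SVP in the gas phase of the nitro member lies 1.2 kcal/mol below that of the cyanomethyl member. On the size of that gap, the blind forecast of 5.0 kcal/mol for the gap by which the nitro member would lie below the other, both barriers taken in electronic energy above the separated molecules at ωB97M-V/def2-TZVP//B3LYP-D3(BJ)/def2-SVP in the gas phase, came out 3.8 kcal/mol too large. How much of this hangs on the level of theory? The barrier in electronic energy above the separated molecules at B3LYP-D3(BJ)/def2-SVP in the gas phase for the cyanomethyl member, 11.9 kcal/mol, and that for the nitro member, 12.4 kcal/mol, are about the same.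

Now the transition states, one bond at a time. The group was changed on C9. The next bond to ask about is N8-C9. N8-C9 at the transition state of the nitro member, 2.17 Å, is longer than that bond at the transition state of the cyanomethyl member, 2.12 Å. A length is one measure and bond order another. Bond orders are Wiberg bond orders in the IAO basis, at B3LYP-D3(BJ)/def2-SVP. On that measure, the share of its change in bond order that N8-C9 has made at the transition state of the cyanomethyl member, 38%, and that at the transition state of the nitro member, 33%, are about the same.

Then the other end of the alkene, at C7, with its two methyl groups: what does N6-C7 do? N6-C7 at the transition state of the nitro member, 2.07 Å, is shorter than that bond at the transition state of the cyanomethyl member, 2.17 Å. In bond order, the share of its change in bond order that N6-C7 has made at the transition state of the cyanomethyl member, 33%, is smaller than that at the transition state of the nitro member, 40%.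

Inside each member, which of the two distances is the shorter? N6-C7 at the transition state of the nitro member, 2.07 Å, is shorter than N8-C9, 2.17 Å. N8-C9 at the transition state of the cyanomethyl member, 2.12 Å, is shorter than N6-C7, 2.17 Å. Where does each transition state stand on the path? The transition state is early in both members. And where does the step end? The reaction energy in electronic energy between the separate, relaxed molecules of the two sides at ωB97M-V/def2-TZVP//B3LYP-D3(BJ)/def2-SVP in the gas phase for the nitro member, -28.6 kcal/mol, is higher than that for the cyanomethyl member, -32.2 kcal/mol.

And the N6-C7 distance at the transition state: does it go along with the barrier here?

In this pair the lower barrier in electronic energy above the separated molecules at ωB97M-V/def2-TZVP//B3LYP-D3(BJ)/def2-SVP in the gas phase goes with the shorter N6-C7 distance at the transition state.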